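`C[C@:5]1([CH2:2][C:8]#[N:4])N[CH2:6]1`

Six atoms make up the ring in which the bonds change at the saddle point: N4, C8, C2, C5, C6 and H6. In the reactant `C[C@:5]1([CH2:2][C:8]#[N:4])N[CH2:6]1` the atoms C5 and C6 belong to the three-membered ring that also holds the nitrogen. C5 carries a methyl group and the methylene C2, and C2 leads on to the cyano carbon C8 and its nitrogen N4.

What has to happen along this ring? H6 leaves C6, so C6-H6 breaks, and it arrives at the cyano nitrogen, so N4-H6 forms. C5-C2 breaks, and with it the molecule parts into two pieces. C5-C6 rises to a double bond inside the small ring, which gives `CC1=CN1`. C2-C8 rises to a double bond and C8-N4 drops to a double bond, which gives `C=C=N`.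

How are the energies of this step counted? In what comes next, barriers are counted from the minimum at the reactant end of the path; unless something else is named they are given in electronic energy, in the gas phase, at B3LYP-D3(BJ)/def2-SVP. The saddle point and the minima on both sides were optimised there.

How high is the climb at the geometry's own level, and where does the path end? The calculation gives a barrier of 91.4 kcal/mol in electronic energy above the minimum at the reactant end of the path at B3LYP-D3(BJ)/def2-SVP in the gas phase. For the two products against the reactant it gives a reaction energy of 72.4 kcal/mol in electronic energy between the minima at the two ends of the path at B3LYP-D3(BJ)/def2-SVP in the gas phase.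

What does the dispersion term do to this barrier? With the same functional and the term left out, the calculation gives a barrier of 91.9 kcal/mol in electronic energy above the minimum at the reactant end of the path at B3LYP/def2-SVP//B3LYP-D3(BJ)/def2-SVP in the gas phase. Put as a shift, at B3LYP-D3(BJ)/def2-SVP, in electronic energy, the D3(BJ) dispersion term moves the barrier, counted from the minimum at the reactant end of the path, by 0.5 kcal/mol, which counts as about the same. The matching end point of the path is a reaction energy of 70.6 kcal/mol in electronic energy between the minima at the two ends of the path at B3LYP/def2-SVP//B3LYP-D3(BJ)/def2-SVP in the gas phase.

What does the next functional give, now with the other basis set? The single points yield a barrier of 97.8 kcal/mol in electronic energy above the minimum at the reactant end of the path at M06-2X/def2-TZVP//B3LYP-D3(BJ)/def2-SVP in the gas phase. Against the geometry's own level, going from B3LYP-D3(BJ)/def2-SVP to M06-2X/def2-TZVP//B3LYP-D3(BJ)/def2-SVP, in electronic energy in the gas phase, raises the barrier, counted from the minimum at the reactant end of the path, by 6.5 kcal/mol. For the products the calculation gives a reaction energy of 77.1 kcal/mol in electronic energy between the minima at the two ends of the path at M06-2X/def2-TZVP//B3LYP-D3(BJ)/def2-SVP in the gas phase.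

And the remaining functional, with that same basis set? Here the calculation gives a barrier of 98.0 kcal/mol in electronic energy above the minimum at the reactant end of the path at ωB97M-V/def2-TZVP//B3LYP-D3(BJ)/def2-SVP in the gas phase. The products come out at a reaction energy of 77.4 kcal/mol in electronic energy between the minima at the two ends of the path at ωB97M-V/def2-TZVP//B3LYP-D3(BJ)/def2-SVP in the gas phase. As for the shift, going from B3LYP-D3(BJ)/def2-SVP to ωB97M-V/def2-TZVP//B3LYP-D3(BJ)/def2-SVP, in electronic energy in the gas phase, raises the barrier, counted from the minimum at the reactant end of the path, by 6.7 kcal/mol.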